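`CO[C-:6]([CH:7]=[CH2:1])[N+:3]#[C:8]C`

Let me start with what both reactions share. In each, a chain of five atoms runs from the methylene end C1 through C7, C6 and N3 to C8, and C8 carries a methyl group. C6 bears the formal negative charge, N3 the formal positive one. I write the methoxy member as `CO[C-:6]([CH:7]=[CH2:1])[N+:3]#[C:8]C>>CO[C:6]1=[CH:7][CH2:1][C:8](C)=[N:3]1` and the 4-pyridyl member as `C[C:8]#[N+:3][C-:6](c1ccncc1)[CH:7]=[CH2:1]>>C[C:8]1=[N:3][C:6](c2ccncc2)=[CH:7][CH2:1]1`.

The two ends of the chain meet. C8-C1 forms. The product is a five-membered ring. C6-C7 rises to a double bond. C7-C1 drops to a single bond, and N3-C8 drops from a triple to a double bond.

One thing differs: the group on C6, methoxy in one reaction, 4-pyridyl in the other. C6 is neither end of the new bond. It gains no new partner and loses none. It is bonded to C7 and N3, C7 is bonded to C1, and N3 is bonded to C8. The group therefore sits next to the atoms next to the ring closure.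

What does the swap do to the barrier? How far has the new bond come at each transition state? Where does each step end?

I need the energy convention now: barriers are counted from the reactant at its lowest located minimum; unless something else is named they are given in electronic energy, in the gas phase, at ωB97M-V/def2-TZVP//B3LYP-D3(BJ)/def2-SVP. In the calculation, from the methoxy member to the 4-pyridyl member the barrier in electronic energy above the reactant at its lowest located minimum at ωB97M-V/def2-TZVP//B3LYP-D3(BJ)/def2-SVP in the gas phase goes up by 1.3 kcal/mol, from 7.8 kcal/mol to 9.1 kcal/mol.

Now I look at the two transition states. C8-C1 is the bond I ask about. For the measure of its progress, bond orders are Wiberg bond orders in the IAO basis, at B3LYP-D3(BJ)/def2-SVP. How far has it come in each member? At the saddle points, the share of its change in bond order that C8-C1 has made at the transition state of the methoxy member, 24%, and that at the transition state of the 4-pyridyl member, 25%, are about the same. And the place of each saddle point on its path? The transition state is early in both members.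

I move on to the closed rings. For these, the reaction energy in electronic energy between the separate, relaxed molecules of the two sides at ωB97M-V/def2-TZVP//B3LYP-D3(BJ)/def2-SVP in the gas phase for the 4-pyridyl member, -51.5 kcal/mol, is higher than that for the methoxy member, -54.4 kcal/mol.

I take one more look at the two barriers, now with the method that gave the geometries. Computed that way, the barrier in electronic energy above the reactant at its lowest located minimum at B3LYP-D3(BJ)/def2-SVP in the gas phase for the methoxy member, 10.1 kcal/mol, is lower than that for the 4-pyridyl member, 11.8 kcal/mol.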